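The two reactants, `C[O:7][C:5](=[O:6])/[C:9](C)=[C:2](\C)N` and `C/[C:9]([C:5](=[O:6])[OH:7])=[C:2](/C)N`, carry the same skeleton. C5 is a carbonyl carbon bonded to O6, to O7 and to C9. C9 bears a methyl group and is drawn with a double bond to C2, which holds a methyl group and an amino group. In both reactions O7 leaves C5 and ends on C2: C2-O7 forms and C5-O7 breaks, and the products `C[O:7][C:2](C)(N)[C:9](C)=[C:5]=[O:6]` and `C[C:9](=[C:5]=[O:6])[C@:2](C)(N)[OH:7]` are drawn with C9, C5 and O6 in a cumulated chain. The atoms C2, C9, C5 and O7 make up a ring of four at the transition state, and O6 stays outside it.

The one change is the group on O7, methyl in one member and hydrogen in the other. It sits directly on the atom that gives up one bond and takes on another. What does this group do to the barrier? How long are the two bonds to O7 at each saddle point, and what charge does O7 carry there? Where does each step end?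

For the energies, barriers are counted from the minimum at the reactant end of the path; unless something else is named they are given in electronic energy, in the gas phase, at ωB97M-V/def2-TZVP//B3LYP-D3(BJ)/def2-SVP. For the pair, going from the hydrogen member to the methyl member lowers the barrier in electronic energy above the minimum at the reactant end of the path at ωB97M-V/def2-TZVP//B3LYP-D3(BJ)/def2-SVP in the gas phase by 2.8 kcal/mol, from 51.4 kcal/mol to 48.6 kcal/mol.

The new bond from the substituted oxygen is the one to look at next. In the optimised structures, C2-O7 at the transition state of the methyl member, 1.82 Å, is shorter than that bond at the transition state of the hydrogen member, 1.87 Å. Within the methyl member, C2-O7 at the transition state of the methyl member, 1.82 Å, is longer than C5-O7, 1.69 Å. Within the hydrogen member, C5-O7 at the transition state of the hydrogen member, 1.68 Å, is shorter than C2-O7, 1.87 Å. As to the place of the saddle point on the path, the transition state is central in both members.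

The charge on the migrating oxygen comes next; charges are IAO charges and bond orders are Wiberg bond orders in the IAO basis, at B3LYP-D3(BJ)/def2-SVP. On that atom, the charge on O7 at the transition state of the methyl member, -0.38 e, is more positive than that at the transition state of the hydrogen member, -0.53 e. For the remaining quantities, the two members are about the same in the C5-O7 distance, the charge on C2 and the charge on C5, all at the transition state.

The end of the step is the remaining question: the reaction energy in electronic energy between the minima at the two ends of the path at ωB97M-V/def2-TZVP//B3LYP-D3(BJ)/def2-SVP in the gas phase for the hydrogen member, 27.7 kcal/mol, and that for the methyl member, 27.9 kcal/mol, are about the same.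

At the level of the geometries themselves, the methyl member has a 48.5 kcal/mol barrier in electronic energy above the minimum at the reactant end of the path at B3LYP-D3(BJ)/def2-SVP in the gas phase for the methyl member. The hydrogen member has a 51.8 kcal/mol barrier in electronic energy above the minimum at the reactant end of the path at B3LYP-D3(BJ)/def2-SVP in the gas phase for the hydrogen member.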